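We begin with the ring of atoms in which the bonds change, and to find it we write the reaction on the board: `FC(F)(F)/[CH:6]=[CH:2]/[CH:3]=[CH2:4].c1cc(C[CH:5]=[O:7])ccn1>>FC(F)(F)[C@H:6]1[CH:2]=[CH:3][CH2:4][O:7][C@@H:5]1Cc1ccncc1`. At the saddle point, the reacting atoms C6, C2, C3, C4, O7 and C5 form a ring of six atoms, and the transition state is exo. Now let us walk through the partners. In the open chain, C6 carries the trifluoromethyl group, and C4 is the methylene end. In the other molecule, C5 is the aldehyde carbon, double-bonded to O7, and it carries a methylene group that leads to a pyridine ring.

The step drawn here, read from left to right, is a hetero-Diels-Alder reaction of a diene with a heterodienophile. Two bonds form, C6-C5 and C4-O7. C5-O7 drops to a single bond. In the chain, C6-C2 and C3-C4 each drop to a single bond, and C2-C3 rises to a double bond. The product ring has six atoms, and O7 stands between C4 and C5.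

The saddle point and the minima on both sides are optimised at B3LYP-D3(BJ)/def2-SVP, and every other level on our board is a single point on those geometries. How high is the barrier, what does the step give back, and how far do these numbers differ from level to level? Unless the sentence names something else, read every energy as electronic energy at B3LYP-D3(BJ)/def2-SVP in the gas phase and every barrier as measured from the separated molecules.

We start at the level of the optimisation, where the calculation gives a barrier that comes to 16.6 kcal/mol in electronic energy above the separated molecules at B3LYP-D3(BJ)/def2-SVP in the gas phase. For the whole step we write down a reaction energy that comes to -30.1 kcal/mol in electronic energy between the separate, relaxed molecules of the two sides at B3LYP-D3(BJ)/def2-SVP in the gas phase.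

Now we keep the geometries and take one functional after another, beginning with one functional and two basis sets. The first single point brings a barrier that comes to 18.7 kcal/mol in electronic energy above the separated molecules at M06-2X/6-31G(d)//B3LYP-D3(BJ)/def2-SVP in the gas phase. Beside it goes a reaction energy that comes to -37.0 kcal/mol in electronic energy between the separate, relaxed molecules of the two sides at M06-2X/6-31G(d)//B3LYP-D3(BJ)/def2-SVP in the gas phase. In electronic energy in the gas phase, the change from B3LYP-D3(BJ)/def2-SVP to M06-2X/6-31G(d)//B3LYP-D3(BJ)/def2-SVP raises the barrier, counted from the separated molecules, by 2.1 kcal/mol.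

What about the same functional with the next basis set? Here we find a barrier that comes to 22.0 kcal/mol in electronic energy above the separated molecules at M06-2X/6-311+G(d,p)//B3LYP-D3(BJ)/def2-SVP in the gas phase. The step itself comes out with a reaction energy that comes to -31.6 kcal/mol in electronic energy between the separate, relaxed molecules of the two sides at M06-2X/6-311+G(d,p)//B3LYP-D3(BJ)/def2-SVP in the gas phase. In electronic energy in the gas phase, the change from B3LYP-D3(BJ)/def2-SVP to M06-2X/6-311+G(d,p)//B3LYP-D3(BJ)/def2-SVP raises the barrier, counted from the separated molecules, by 5.4 kcal/mol.

The next functional keeps the basis set of the optimisation, and the calculation has a barrier that comes to 15.4 kcal/mol in electronic energy above the separated molecules at PBE0-D3(BJ)/def2-SVP//B3LYP-D3(BJ)/def2-SVP in the gas phase. For the step we note a reaction energy that comes to -38.3 kcal/mol in electronic energy between the separate, relaxed molecules of the two sides at PBE0-D3(BJ)/def2-SVP//B3LYP-D3(BJ)/def2-SVP in the gas phase. In electronic energy in the gas phase, the change from B3LYP-D3(BJ)/def2-SVP to PBE0-D3(BJ)/def2-SVP//B3LYP-D3(BJ)/def2-SVP lowers the barrier, counted from the separated molecules, by 1.2 kcal/mol.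

One level remains on our list, and it brings a barrier that comes to 25.4 kcal/mol in electronic energy above the separated molecules at ωB97X-D/def2-TZVP//B3LYP-D3(BJ)/def2-SVP in the gas phase. Under it we write a reaction energy that comes to -27.4 kcal/mol in electronic energy between the separate, relaxed molecules of the two sides at ωB97X-D/def2-TZVP//B3LYP-D3(BJ)/def2-SVP in the gas phase. In electronic energy in the gas phase, the change from B3LYP-D3(BJ)/def2-SVP to ωB97X-D/def2-TZVP//B3LYP-D3(BJ)/def2-SVP raises the barrier, counted from the separated molecules, by 8.8 kcal/mol.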